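Trust nothing yet; read the drawing first: `[CH:9]#[N+:3][NH-:1].COc1cccc(C[C:5]#[CH:8])c1>>COc1cccc(C[c:5]2[cH:9][n:3][nH:1][cH:8]2)c1`. On the left stands `[CH:9]#[N+:3][NH-:1]`, a chain of three atoms. C9 is its end carbon, with one hydrogen and a triple bond to N3. N3 bears the formal positive charge and no hydrogen. N1, at the other end, bears the formal negative charge and one hydrogen. Its partner on the left is `COc1cccc(C[C:5]#[CH:8])c1`. C8 is the terminal alkyne carbon, with one hydrogen. C5, the internal alkyne carbon, carries a methylene group, and that methylene joins it to a benzene ring. A methoxy group stands on the ring, meta to the methylene, and on no reacting atom. On the right, `COc1cccc(C[c:5]2[cH:9][n:3][nH:1][cH:8]2)c1` holds C5, C9, N3, N1 and C8 in a five-membered ring, with the methylene still on C5. The hydrogens on C9, C8 and N1 stay on those atoms as drawn. Two bonds form: C9-C5 and N1-C8.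

The step drawn here, read from left to right, is a 1,3-dipolar cycloaddition of a nitrile imine to an alkyne.

Three matters stay open until the calculation speaks: the place of the transition state, its height, and the distances at C9-C5 and N1-C8 along the path. Its terms come first: unless something else is named, barriers are counted from the complex of the two partners and given in electronic energy, in the gas phase, at B3LYP-D3(BJ)/def2-SVP; by bond order is meant the Wiberg bond order in the IAO basis.

Where on the path does the transition state lie? The transition state is reached at 23% of the stretch of the path in which the bonds change. How high does it stand? The calculation finds a 13.2 kcal/mol barrier at B3LYP-D3(BJ)/def2-SVP in the gas phase, in electronic energy, above the complex of the two partners. Beside it stands a 14.5 kcal/mol barrier at ωB97M-V/def2-TZVP//B3LYP-D3(BJ)/def2-SVP in the gas phase, in electronic energy, above the complex of the two partners. And judged by the bonds themselves, is that saddle point early or late? Judged by how far the bond changes have come at the transition state, 18% on average (under 40% early, over 60% late), the transition state is early; the per cent of the stretch says where it lies on the way, which is another measure. Along the path the bonds change in one stage.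

How far apart are C9 and C5, and N1 and C8, at the next point worth checking? The point at 26% of the stretch of the path in which the bonds change has an electronic energy at B3LYP-D3(BJ)/def2-SVP in the gas phase of 13.0 kcal/mol above the complex of the two partners, with 2.26 Å for C9-C5 (bond order 0.28), 2.36 Å for N1-C8 (0.26).

And what do C9-C5 and N1-C8 look like near the close of the stretch? The point at 97% of that stretch has an energy of -88.2 kcal/mol, with 1.45 Å for C9-C5 (bond order 1.22), 1.47 Å for N1-C8 (1.16). From the point at 97% of that stretch the energy has 13.0 kcal/mol yet to fall to the minimum at the product end of the path. The calculation gives a reaction energy of -101.2 kcal/mol at B3LYP-D3(BJ)/def2-SVP in the gas phase, in electronic energy, between the minima at the two ends of the path.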